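The acetoxymethyl member: `CC(=O)OC[S@:6]([CH2:8][CH:3]=[CH2:9])=[O:4]>>CC(=O)OC[S:6][O:4][CH2:9][CH:3]=[CH2:8]`

The 4-(methoxycarbonyl)phenyl member: `COC(=O)c1ccc([S@:6]([CH2:8][CH:3]=[CH2:9])=[O:4])cc1>>COC(=O)c1ccc([S:6][O:4][CH2:9][CH:3]=[CH2:8])cc1`

Read from left to right, both reactions drawn here are of one class: each is a [2,3]-sigmatropic rearrangement of an allylic sulfoxide or selenoxide (the Mislow-Evans type).

Same in both: the reactant is an allyl sulfoxide, with sulfur S6 carrying oxygen O4 and the allyl chain C8-C3-C9, bound through C8, with its alkene between C3 and C9. The bond changes are identical too. C9-O4 forms and C8-S6 breaks, so the chain comes off sulfur at one end and sits on oxygen at the other. Along with that, C3-C8 rises to a double bond, C9-C3 drops to a single bond, and S6-O4 drops to a single bond. The reacting atoms S6, O4, C9, C3 and C8 form a ring of five atoms at the transition state.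

The one thing changed is the remaining group on S6. In the acetoxymethyl member it is a methylene carbon bearing the oxygen of an acetate ester. In the 4-(methoxycarbonyl)phenyl member it is a benzene ring joined to S6 directly, with a methyl ester para to sulfur. Either way the group stands right on S6, an atom that loses a bond, and none of its own bonds is drawn as changing. Each product is an allyl sulfenate ester: that same group on S6, then O4, then C9 of the allyl chain, with C8 now the alkene's terminal carbon.

The level and the medium stay the same throughout: B3LYP-D3(BJ)/def2-SVP, in the gas phase; a barrier means, for both members, the height above the reactant at its lowest located minimum; at 1.0 kcal/mol or less a gap counts as too close to call; both kinds of energy rest on the geometries computed at B3LYP-D3(BJ)/def2-SVP, and the harmonic frequencies are computed there too; a free energy here means 298.15 K and an ideal gas at 1 atm for every molecule.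

The barriers in electronic energy are 13.5 kcal/mol for the acetoxymethyl member and 10.9 kcal/mol for the 4-(methoxycarbonyl)phenyl member, a gap of 2.6 kcal/mol with the 4-(methoxycarbonyl)phenyl member as the lower.

In free energy the calculation gives 13.8 kcal/mol for the acetoxymethyl member and 11.5 kcal/mol for the 4-(methoxycarbonyl)phenyl member, a gap of 2.3 kcal/mol with the 4-(methoxycarbonyl)phenyl member as the lower.

Between electronic energy and free energy the two barriers move by +0.3 kcal/mol (the acetoxymethyl member) and +0.6 kcal/mol (the 4-(methoxycarbonyl)phenyl member); taken as the 4-(methoxycarbonyl)phenyl member's barrier less the acetoxymethyl member's, the gap is -2.6 kcal/mol in electronic energy and -2.3 kcal/mol in free energy, a move of 0.3 kcal/mol.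

Among 155 counted pairs that 130 reactions of the class form, a single barrier moves by a median of 0.3 kcal/mol, the gap of a pair by a median of 0.4 kcal/mol, signs left aside; eight of ten gaps stay within 1.0 kcal/mol; taken over the 99 pairs whose gap is called in electronic energy: the same order in free energy in 86, the other order in none, too close to call in 13; the class's count takes in this pair too.

Turning to a further pair of the class, what the gap is in electronic energy serves as the estimate in free energy, and eight of ten stay within 1.0 kcal/mol of that; a barrier's own median move, 0.3 kcal/mol, does not exceed a gap's 0.4 kcal/mol; the 1.0 kcal/mol comes from the spread of the gaps' moves and says nothing of the error of the harmonic treatment.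

This pair's gap moves by 0.3 kcal/mol, within the allowance of 1.0 kcal/mol; the 4-(methoxycarbonyl)phenyl member has the lower barrier in electronic energy and in free energy alike: the order holds.

How often such an estimate holds was counted on some computed cases of the class; for further cases it may hold less often.

Outside that comparison, on the same geometries, the more reliable ωB97M-V/def2-TZVP gives electronic barriers of 26.1 kcal/mol for the acetoxymethyl member and 23.9 kcal/mol for the 4-(methoxycarbonyl)phenyl member.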